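Two bonds have to be made in `c1ccc(O/[CH:5]=[CH:1]/[CH:2]=[CH2:7])cc1.FC(F)[CH:3]=[O:4]>>FC(F)[C@@H:3]1[CH2:7][CH:2]=[CH:1][C@@H:5](Oc2ccccc2)[O:4]1`: C7-C3 and C5-O4. I fix the atoms now. C7 is the methylene end of `[CH2:7]=[CH:2]/[CH:1]=[CH:5]/Oc1ccccc1`. C5 is the other end of that chain of four carbons, and it bears the phenoxy group. C3 and O4 are the carbonyl carbon and oxygen of `[O:4]=[CH:3]C(F)F`, and C3 carries the difluoromethyl group. Then I turn to the drawn double bonds. C3-O4 drops to a single bond. C7-C2 drops to a single bond. C1-C5 drops to a single bond. C2-C1 rises to a double bond. I walk the new ring in `FC(F)[C@@H:3]1[CH2:7][CH:2]=[CH:1][C@@H:5](Oc2ccccc2)[O:4]1`: O4, C3, C7, C2, C1, C5, and back to O4. That is a ring of six atoms.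

The step drawn here, read from left to right, is a hetero-Diels-Alder reaction of a diene with a heterodienophile.

The transition state here is exo, and at that saddle point the reacting atoms form a ring of six atoms. The saddle point and the minima on both sides were optimised at B3LYP-D3(BJ)/def2-SVP in gas phase. How high does that saddle point stand above the separated molecules? What is the energy of the whole step? And how far does each answer differ when I change the level and keep those structures?

What follows is electronic energy at B3LYP-D3(BJ)/def2-SVP in the gas phase, with each barrier counted from the separated molecules, wherever nothing else is named.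

I start at the level of the structures. The step has a barrier of 3.2 kcal/mol in electronic energy above the separated molecules at B3LYP-D3(BJ)/def2-SVP in the gas phase. Between its two ends I get a -39.2 kcal/mol reaction energy in electronic energy between the separate, relaxed molecules of the two sides at B3LYP-D3(BJ)/def2-SVP in the gas phase. I hold on to these two numbers as my reference.

Now I keep every structure and change the level. Each of the others is a single point on those structures. I start with M06-2X/6-311+G(d,p). This step then shows a barrier of 8.7 kcal/mol in electronic energy above the separated molecules at M06-2X/6-311+G(d,p)//B3LYP-D3(BJ)/def2-SVP in the gas phase. I note a -42.0 kcal/mol reaction energy in electronic energy between the separate, relaxed molecules of the two sides at M06-2X/6-311+G(d,p)//B3LYP-D3(BJ)/def2-SVP in the gas phase for the whole step. From B3LYP-D3(BJ)/def2-SVP to M06-2X/6-311+G(d,p)//B3LYP-D3(BJ)/def2-SVP the barrier, counted from the separated molecules, rises by 5.5 kcal/mol; both barriers are in electronic energy in the gas phase.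

I stay with that basis set and take ωB97X-D/6-311+G(d,p). Here I find a barrier of 10.1 kcal/mol in electronic energy above the separated molecules at ωB97X-D/6-311+G(d,p)//B3LYP-D3(BJ)/def2-SVP in the gas phase. The whole step comes to a -39.0 kcal/mol reaction energy in electronic energy between the separate, relaxed molecules of the two sides at ωB97X-D/6-311+G(d,p)//B3LYP-D3(BJ)/def2-SVP in the gas phase. From B3LYP-D3(BJ)/def2-SVP to ωB97X-D/6-311+G(d,p)//B3LYP-D3(BJ)/def2-SVP the barrier, counted from the separated molecules, rises by 6.9 kcal/mol; both barriers are in electronic energy in the gas phase.

Now I turn to the other basis set, with ωB97M-V/def2-TZVP. The saddle point carries a barrier of 10.6 kcal/mol in electronic energy above the separated molecules at ωB97M-V/def2-TZVP//B3LYP-D3(BJ)/def2-SVP in the gas phase. I write down a -40.3 kcal/mol reaction energy in electronic energy between the separate, relaxed molecules of the two sides at ωB97M-V/def2-TZVP//B3LYP-D3(BJ)/def2-SVP in the gas phase for the step. From B3LYP-D3(BJ)/def2-SVP to ωB97M-V/def2-TZVP//B3LYP-D3(BJ)/def2-SVP the barrier, counted from the separated molecules, rises by 7.4 kcal/mol; both barriers are in electronic energy in the gas phase.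

One single point remains. The step has a barrier of 6.5 kcal/mol in electronic energy above the separated molecules at PBE0-D3(BJ)/def2-TZVP//B3LYP-D3(BJ)/def2-SVP in the gas phase. Its two ends give a -41.0 kcal/mol reaction energy in electronic energy between the separate, relaxed molecules of the two sides at PBE0-D3(BJ)/def2-TZVP//B3LYP-D3(BJ)/def2-SVP in the gas phase. From B3LYP-D3(BJ)/def2-SVP to PBE0-D3(BJ)/def2-TZVP//B3LYP-D3(BJ)/def2-SVP the barrier, counted from the separated molecules, rises by 3.3 kcal/mol; both barriers are in electronic energy in the gas phase.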